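On the left of `C[N-:3][N+:2]#[C:6]C(F)(F)F.COC[CH:8]=[CH2:4]>>COC[C@H:8]1[N:3](C)[N:2]=[C:6](C(F)(F)F)[CH2:4]1` a trifluoromethyl group sits on C6 and a methyl group on N3, the two ends of the three-atom chain of the dipole, while the alkene carries a methoxymethyl group on C8 and ends at C4 in a plain methylene end.

The step drawn here, read from left to right, is a 1,3-dipolar cycloaddition of a nitrile imine to an alkene.

The nitrile imine `C[N-:3][N+:2]#[C:6]C(F)(F)F` is drawn with a formal positive charge on N2, a formal negative charge on N3, and a triple bond C6-N2. The alkene `[CH2:4]=[CH:8]COC` has its double bond between C8 and C4. The right side holds one molecule, `COC[C@@H:8]1[CH2:4][C:6](C(F)(F)F)=[N:2][N:3]1C`, a five-membered ring that contains C8, N3, N2, C6 and C4.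

Two bonds are new on the product side. C6-C4 joins the carbon with the trifluoromethyl group to the methylene end, and N3-C8 joins the methylated nitrogen to the carbon with the methoxymethyl group. C4-C8 drops to a single bond, and C6-N2 drops to a double bond. No pair of atoms bonded on the left stands apart on the right. N2 takes on no new partner, and the product is drawn with no formal charges on N2 or N3. C8 is a stereocentre in the product, drawn as one mirror form.

The two reaction energies told here are taken between the separate, relaxed molecules of the two sides, as the product side's energy less the reactant side's; throughout this class two molecules become one; a single level serves throughout, B3LYP-D3(BJ)/def2-SVP in the gas phase, for geometries and harmonic frequencies too. For this step the calculation gives a reaction energy of -73.3 kcal/mol in electronic energy and of -68.3 kcal/mol with zero-point energy: its correction is +5.0 kcal/mol. The correction is a change in zero-point energy, the energy that every vibration keeps even at absolute zero: where two molecules join, part of their translation and rotation turns into new vibrations, which add to the product side's zero-point energy. Taking every class together, over 22,029 computed steps in which two molecules become one, none larger than 28 non-hydrogen atoms, the median correction is +4.5 kcal/mol, four in five from +3.4 kcal/mol to +5.6 kcal/mol; where no class is known, add 4.5 kcal/mol to the electronic reaction energy and keep a margin of 1.1 kcal/mol. That margin comes from the classes counted, most of them cycloadditions, and holds less often outside them. Narrowed to this class (324 counted steps) the median correction is +5.7 kcal/mol and four in five fall between +4.5 kcal/mol and +6.3 kcal/mol; this step's own correction lies inside that range. On a further step of the class the estimate of the reaction energy with zero-point energy is its electronic reaction energy plus 5.7 kcal/mol, give or take 1.2 kcal/mol (how far that range reaches from its median); the two margins come from how far the corrections scatter; the error of the level itself is in neither. On this step, by the count of molecules alone, -73.3 kcal/mol plus 4.5 kcal/mol gives -68.8 kcal/mol, 0.5 kcal/mol from the computed -68.3 kcal/mol: inside the count's margin of 1.1 kcal/mol. The class's rule yields -73.3 kcal/mol plus 5.7 kcal/mol, that is -67.6 kcal/mol, and leaves 0.7 kcal/mol to the computed -68.3 kcal/mol: inside the class's margin of 1.2 kcal/mol; of the two the rule by the count of molecules lands nearer.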